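Take nothing on trust; begin with what the drawing alone shows. At the reactant end of the path stands `[H]/[C-:8]=[NH+:7]/C1(C)NC1[CH3:9]`. A three-membered ring of two carbons and one nitrogen carries a methyl group and the nitrogen N7 on one carbon, and on the other carbon the methyl group C9, one of whose hydrogens is H9. N7 bears a formal positive charge and is drawn with a double bond to C8, which bears a formal negative charge and one hydrogen. The product is `CC12NC1[CH2:9][CH2:8][NH:7]2`.

Setting the two drawings side by side names the bonds at issue. C9-H9 breaks. C8-H9 forms. C8-C9 forms, and this closes a second ring that shares an edge with the small one. C8-N7, drawn double in the reactant, drops to a single bond in the product. The atoms C8, C9 and H9 make up the three-membered ring of the transition state, and C8-N7 lies outside it.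

What has to be known? Where on the path does the transition state lie? How high is it? How far has each of the three bonds among C8, C9 and H9 come at that point? Is there one stage or are there several?

Two conventions come ahead of any number: bond orders are Wiberg bond orders in the IAO basis, and energies are given in electronic energy at B3LYP-D3(BJ)/def2-SVP in the gas phase, unless something else is named, and a barrier is counted from the minimum at the reactant end of the path.

On the number of stages, the path runs in one stage. As for the top of the climb, the transition state lies at 40% of the stretch of the path in which the bonds change. The thing to look at there is H9, held between its old carbon and its new one, and the distance between C8 and C9. In the calculation, 40% into the stretch of the path in which the bonds change, the electronic energy at B3LYP-D3(BJ)/def2-SVP in the gas phase stands at 24.9 kcal/mol above the minimum at the reactant end of the path; C8-H9 is 1.22 Å long (bond order 0.65), C8-C9 is 2.49 Å long (0.41), C9-H9 is 1.55 Å long (0.29). How do the three bonds compare at this point? For the two bonds to hydrogen, C9-H9 and C8-H9 are about equally far along at the transition state. For the carbon-carbon bond, at the transition state, C8-C9 is less advanced than C8-H9. Is the saddle point nearer to one end of the path? Judged by how far the bond changes have come, the transition state is central.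

A sceptic also asks how the height depends on the method. The path's own top amounts to a 24.9 kcal/mol barrier in electronic energy above the minimum at the reactant end of the path at B3LYP-D3(BJ)/def2-SVP in the gas phase. On the same geometry the second method returns a 33.0 kcal/mol barrier in electronic energy above the minimum at the reactant end of the path at ωB97M-V/def2-TZVP//B3LYP-D3(BJ)/def2-SVP in the gas phase.

Where along the stretch does each bond reach its midpoint? For the hydrogen's old bond, C9-H9 is half changed at 35% of the stretch of the path in which the bonds change, and for its new one, C8-H9 is half changed at 35% of that stretch. For the ring closure, C8-C9 is half changed at 48% of that stretch.

What remains to be checked is the product end. The questions there are where H9 stands with respect to C9, how long C8-C9 is, and where the energy stands against the starting minimum. By the computed path, 99% into the stretch of the path in which the bonds change, the electronic energy at B3LYP-D3(BJ)/def2-SVP in the gas phase stands at 16.3 kcal/mol below the minimum at the reactant end of the path; C8-H9 is 1.09 Å long (bond order 0.95), C8-C9 is 2.04 Å long (0.84), C9-H9 is 2.48 Å long (0.00).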